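Which groups sit on the reacting atoms? The step is drawn as `C=C[C:3]#[N+:9][O-:5].O=C/[CH:4]=[CH:8]/c1ccco1>>C=C[C:3]1=[N:9][O:5][C@@H:4](C=O)[C@@H:8]1c1ccco1`. As drawn, from left to right, this step is a 1,3-dipolar cycloaddition of a nitrile oxide to an alkene.

What is each molecule on the left? In the nitrile oxide, C3 carries a vinyl group and is drawn triply bonded to N9. N9 bears a formal positive charge and is joined to O5, which bears a formal negative charge. The other molecule is an aldehyde with a carbon-carbon double bond. C4 carries the aldehyde group and one hydrogen. C8 carries one hydrogen and a furan ring, attached through the ring carbon next to the furan oxygen. The double bond C4-C8 is drawn trans.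

What is new on the right? C3-C8 forms, and O5-C4 forms. These two new bonds close a five-membered ring of C3, N9, O5, C4 and C8. C4-C8 drops to a single bond, C3-N9 is drawn double, and N9 and O5 carry no formal charge.

Which bond is gone outright? None: every pair of atoms bonded on the left is bonded on the right.

What is the product? It is this one ring with its three substituents, and C4 and C8 are drawn as stereocentres.

One set of geometries, optimised at B3LYP-D3(BJ)/def2-SVP, serves both levels; the comparison is of electronic energies in the gas phase; each reaction energy is taken between the separate, relaxed molecules of the two sides.

At B3LYP-D3(BJ)/def2-SVP this step's reaction energy is -32.3 kcal/mol; at ωB97M-V/def2-TZVP it is -42.4 kcal/mol; that is a shift of -10.1 kcal/mol.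

Among the 1,539 steps counted for this class, the shift has a median of -7.2 kcal/mol, eight of ten from -9.6 kcal/mol to -5.8 kcal/mol; this step is among those counted and lies under that span.

For a further step of this class, the class's rule gives that step's reaction energy at ωB97M-V/def2-TZVP as the one at B3LYP-D3(BJ)/def2-SVP less 7.2 kcal/mol, with a margin of 2.4 kcal/mol (how far that span reaches from its median); the margin is on the shift between the two levels alone, not on how accurate either level is.

Worked on this step, -32.3 kcal/mol less 7.2 kcal/mol makes -39.5 kcal/mol, where ωB97M-V/def2-TZVP gives -42.4 kcal/mol, a gap of 2.9 kcal/mol, outside the margin.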